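What can be read off the structures as drawn, before any number is asked for? The reaction of the 3,5-difluorophenyl member is `[BH3-:1][NH3+:7].COC[C:2](c1cc(F)cc(F)c1)=[O:8]>>[BH2:1][NH2:7].COC[C@H:2](c1cc(F)cc(F)c1)[OH:8]`. Its ketone is `COC[C:2](=[O:8])c1cc(F)cc(F)c1`, and the 4-fluorophenyl member carries `COC[C:2](=[O:8])c1ccc(F)cc1` in the same place; the partner `[BH3-:1][NH3+:7]` is common to both. On C2 sit O8, a methoxymethyl chain and the aryl ring. The chain is identical in the two members. The ring is bonded directly to C2, and C2 is a reacting atom. The fluorines stand out on the ring, two at the meta positions of the 3,5-difluorophenyl member and one at the para position of the 4-fluorophenyl member. Which bonds have to change? H1-C2 forms and H7-O8 forms, while B1-H1 breaks and H7-N7 breaks. How are these four changes spaced at the saddle point, and what do distant fluorines do to them?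

The forecaster reasoned that the two meta fluorines should make the ring a strong withdrawing group on C2. The single para fluorine was thought to be only mildly withdrawing. The forecaster concluded that the carbonyl of the 3,5-difluorophenyl ketone should take up the hydride more readily and that this member should have the lower barrier. The forecaster guessed a figure for the gap between the two barriers as well.

The level is ωB97M-V/def2-TZVP//B3LYP-D3(BJ)/def2-SVP in the gas phase and the energies are given in electronic energy, unless something else is named; a barrier is counted from the separated molecules. The blind forecast that the 3,5-difluorophenyl member would have the lower barrier holds: the barrier in electronic energy above the separated molecules at ωB97M-V/def2-TZVP//B3LYP-D3(BJ)/def2-SVP in the gas phase for the 4-fluorophenyl member, 6.9 kcal/mol, is higher than that for the 3,5-difluorophenyl member, 5.7 kcal/mol. As for the size of the separation, the blind forecast of 1.5 kcal/mol for the gap by which the 3,5-difluorophenyl member would lie below the other, both barriers taken in electronic energy above the separated molecules at ωB97M-V/def2-TZVP//B3LYP-D3(BJ)/def2-SVP in the gas phase, came out 0.3 kcal/mol too large, which counts as a hit. What does the change of ring do to the barrier, member against member? The barrier in electronic energy above the separated molecules at ωB97M-V/def2-TZVP//B3LYP-D3(BJ)/def2-SVP in the gas phase of the 3,5-difluorophenyl member lies 1.2 kcal/mol below that of the 4-fluorophenyl member.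

What has to be known now is where each bond stands at the transition state. By bond order is meant the Wiberg bond order in the IAO basis, at B3LYP-D3(BJ)/def2-SVP. How far along the path is the saddle point? The transition state is early in both members. The ring sits on C2, the atom that receives H1. The pair to ask about then is B1-H1 and H1-C2. At the transition state of the 3,5-difluorophenyl member, B1-H1 and H1-C2 are about equally far along, and B1-H1 and H1-C2 are about equally far along at the transition state of the 4-fluorophenyl member. Then the other hydrogen, H7, between N7 and O8. At the transition state of the 3,5-difluorophenyl member, H7-O8 and H7-N7 are about equally far along, and H7-O8 and H7-N7 are about equally far along at the transition state of the 4-fluorophenyl member. And how do the two hydrogens compare within each member? At the transition state of the 3,5-difluorophenyl member, H7-O8 is less advanced than B1-H1, and B1-H1 is further along than H7-N7 at the transition state of the 3,5-difluorophenyl member. At the transition state of the 4-fluorophenyl member, B1-H1 is further along than H7-O8, and at the transition state of the 4-fluorophenyl member, B1-H1 is further along than H7-N7. Do the members part anywhere in these four bonds? The two members are about the same in the H7-O8 distance, the H1-C2 distance, the H7-N7 distance, the B1-H1 distance, the share of its change in bond order that H7-O8 has made, the share of its change in bond order that H1-C2 has made, the share of its change in bond order that H7-N7 has made and the share of its change in bond order that B1-H1 has made, all at the transition state.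

Where does the step end? The reaction energy in electronic energy between the separate, relaxed molecules of the two sides at ωB97M-V/def2-TZVP//B3LYP-D3(BJ)/def2-SVP in the gas phase for the 3,5-difluorophenyl member, -23.2 kcal/mol, is lower than that for the 4-fluorophenyl member, -20.8 kcal/mol. One last question: what barriers does the method of the geometries give on its own? The barrier in electronic energy above the separated molecules at B3LYP-D3(BJ)/def2-SVP in the gas phase for the 4-fluorophenyl member, 1.5 kcal/mol, and that for the 3,5-difluorophenyl member, 0.7 kcal/mol, are about the same.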